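Which bonds have to be made and which have to be broken in `COC(=O)[CH:2]=[N+:9]=[N-:6].FC(F)(F)[N:3]=[CH2:8]>>COC(=O)[C@H:2]1[N:9]=[N:6][N:3](C(F)(F)F)[CH2:8]1`?

As drawn, from left to right, this step is a 1,3-dipolar cycloaddition of a diazo compound to an imine.

Let us take the bonds one at a time. Two new bonds have to be made. C2-C8 joins the carbon of the diazo group to the methylene end of the imine, and N6-N3 joins the terminal nitrogen of the diazo group to the imine nitrogen. As drawn, no atom leaves its partner, and nothing breaks outright. C2-N9 drops to a single bond, and C8-N3 drops to a single bond.

Now look at what sits at those atoms. In the diazo compound, C2 bears one hydrogen and a methyl ester group, N9 carries the formal positive charge and N6 the formal negative charge. In the imine, C8 bears two hydrogens and N3 bears the trifluoromethyl group. The product is a neutral ring of five atoms, running C2, N9, N6, N3, C8. Its C2 is a stereocentre, drawn in one configuration, with the ester group and a hydrogen on it.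

One level serves throughout, B3LYP-D3(BJ)/def2-SVP, and the energies are electronic; barriers are heights above the separated molecules; nothing was optimised in a solvent model: the gas-phase geometries are kept, and the energy in such a model is computed on them as they are.

This step's barrier stands at 10.4 kcal/mol in a conductor-like polarizable continuum model of acetonitrile and at 8.5 kcal/mol in the SMD (solvation model based on density) continuum model of acetonitrile: the change of model shifts the barrier by -1.9 kcal/mol.

Taking the 65 counted steps of the class together, the median of the shifts is -0.9 kcal/mol, and -1.5 kcal/mol to -0.4 kcal/mol is the span of eight in ten; this step, itself counted, lies below that span.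

With a further step of the class in view, the class's rule gives that step's barrier in the SMD model of acetonitrile as the one in the conductor-like model of acetonitrile less 0.9 kcal/mol, the margin being 0.6 kcal/mol, the span's greatest distance from the median; the margin takes up the spread of the shift: how near a continuum model comes to a real solvent is another matter; the margin of this class is larger than half of its median shift (0.6 kcal/mol against 0.9 kcal/mol): in eight of ten counted steps the barrier shifts the same way, by -1.5 kcal/mol at one end and -0.4 kcal/mol at the other.

This step's barrier by the rule is 10.4 kcal/mol less 0.9 kcal/mol, which is 9.5 kcal/mol, beside 8.5 kcal/mol computed in the SMD model of acetonitrile; the gap, 1.0 kcal/mol, lies outside the margin; had nothing been taken off, 1.9 kcal/mol would lie between the two.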